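Question: starting from the structures of the two partners, which bonds change on the way to the product, where does the transition state lie, and how high is the barrier?

Answer: the reaction as drawn is `C=CC[N+:8](=[CH2:4])[O-:7].Fc1ccc([C:5]#[CH:6])cc1>>C=CC[N:8]1[CH2:4][C:5](c2ccc(F)cc2)=[CH:6][O:7]1`. At the reactant end of the path there are two separate molecules, and every bond stands as drawn on the left. In the first molecule, N8 carries three groups: the allyl chain through a single bond, the methylene carbon C4 through a double bond, and O7 through a single bond. N8 bears a formal positive charge and O7 a formal negative charge. In the second molecule, C5 and C6 are joined by a triple bond; C5 bears the fluorophenyl ring and C6 bears a hydrogen atom.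

Comparing the two sides of the arrow gives the bonds that must change. C4-C5 forms, linking the methylene carbon to the alkyne carbon that holds the aryl ring. O7-C6 forms, linking the oxygen to the terminal alkyne carbon. These two new bonds close a ring of five atoms: N8, C4, C5, C6 and O7. C4-N8 drops to a single bond, and C5-C6, a triple bond on the left, is a double bond on the right. The formal charges on N8 and O7 are gone on the right. The allyl chain has the same carbon-carbon double bond on both sides.

The step drawn here, read from left to right, is a 1,3-dipolar cycloaddition of a nitrone to an alkyne.

The path is now told in energies and bond orders. Here the level is B3LYP-D3(BJ)/def2-SVP in the gas phase, energies are told in electronic energy and a barrier is measured from the complex of the two partners, save where something else is named. Bond orders are Wiberg bond orders in the IAO basis and charges are IAO charges. Along the path the bonds change in one stage.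

The atom pairs to look at are C4 with C5 and O7 with C6. In the calculation, once 3% of the stretch of the path in which the bonds change lies behind, the electronic energy at B3LYP-D3(BJ)/def2-SVP in the gas phase has come to 7.9 kcal/mol above the complex of the two partners; C4-C5 measures 2.72 Å (bond order 0.06), O7-C6 measures 2.45 Å (0.07).

Where does the transition state lie? The transition state is reached at 41% of the stretch of the path in which the bonds change.

How far have the two forming bonds come there, by their bond orders? The two forming bonds have made 31% of their change in bond order at the transition state, on average: by that measure (under 40% early, over 60% late) it is early; where it lies on the way, in per cent of the stretch, is another measure.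

How high is the barrier? The calculation gives a barrier of 15.6 kcal/mol above the complex of the two partners, in electronic energy at B3LYP-D3(BJ)/def2-SVP in the gas phase. Beside it stands a barrier of 18.4 kcal/mol above the complex of the two partners, in electronic energy at ωB97M-V/def2-TZVP//B3LYP-D3(BJ)/def2-SVP in the gas phase.

Now return to C4-C5 and O7-C6 on the computed path: once 50% of the stretch of the path in which the bonds change lies behind, the electronic energy at B3LYP-D3(BJ)/def2-SVP in the gas phase has come to 14.4 kcal/mol above the complex of the two partners; C4-C5 measures 2.14 Å (bond order 0.43), O7-C6 measures 1.97 Å (0.46).

From the point at 50% of that stretch the energy has 58.3 kcal/mol yet to fall to the minimum at the product end of the path. The calculation gives a reaction energy that comes to -43.9 kcal/mol between the minima at the two ends of the path, in electronic energy at B3LYP-D3(BJ)/def2-SVP in the gas phase.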